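`c1cc(-c2ccoc2)[n:8][c:1]([N:7]=[N+:2]=[N-:6])c1>>c1cc(-c2ccoc2)[n:8]2[n:6][n:2][n:7][c:1]2c1`

`CC(=O)Oc1ccc[c:1]([N:7]=[N+:2]=[N-:6])[n:8]1>>CC(=O)Oc1ccc[c:1]2[n:7][n:2][n:6][n:8]12`

As drawn, from left to right, either reaction is an azide-tetrazole ring closure.

The single change between the two structures is the group on the ring carbon next to N8: the 3-furyl member carries a furan ring there, joined through one of its ring carbons, and the acetoxy member carries an acetate ester, joined through its single-bonded oxygen. Each reactant is otherwise the same pyridine, with N8 as its ring nitrogen and an azide chain on C1, the ring carbon on the other side of N8. The chain runs from C1 through N7 and N2 to the terminal N6, with a formal positive charge on N2 and a formal negative charge on N6. In both reactions the new bond N8-N6 forms and no bond breaks, as drawn. C1-N7 gains double-bond character. The carbon that bears the changed group gains no bond and loses none; it stands next to N8, which gains the new bond. The atoms N8, N6, N2, N7 and C1 make up the new ring, and the formal charges of the azide are gone. Each product is a fused bicycle: a five-membered tetrazole ring of four nitrogens and one carbon shares an edge with the six-membered pyridine ring, and the furan ring or the acetate ester remains on its carbon.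

The numbers compared are electronic energies at B3LYP-D3(BJ)/def2-SVP; two barriers that lie 1.0 kcal/mol or less apart count as too close to call; both media are asked on one set of geometries, optimised in the gas phase; a barrier means, for both members, the height above the reactant at its lowest located minimum. In the gas phase the calculation gives 19.6 kcal/mol for the 3-furyl member and 22.7 kcal/mol for the acetoxy member: the 3-furyl member has the lower one, by 3.1 kcal/mol. For the 3-furyl member the barrier in a conductor-like polarizable continuum model of acetonitrile is 18.7 kcal/mol, for the acetoxy member it is 21.5 kcal/mol, a gap of 2.8 kcal/mol with the 3-furyl member as the lower. The barriers move by -0.9 kcal/mol for the 3-furyl member and by -1.2 kcal/mol for the acetoxy member between the gas phase and the conductor-like model of acetonitrile: the gap (the acetoxy member's barrier less the 3-furyl member's) goes from +3.1 kcal/mol to +2.8 kcal/mol and so moves by 0.3 kcal/mol. Across 424 counted pairs of 368 reactions in this class, barriers move by 1.0 kcal/mol in the median, gaps by 0.3 kcal/mol, each taken without its sign; in eight of ten pairs the gap moves by 0.5 kcal/mol at most; the order that is called in the gas phase, in 82 pairs, stands in the conductor-like model of acetonitrile in 59, is turned round in none and is too close to call in 23; this pair is one of those counted. With a further pair of the class in view, the estimate of the gap in the conductor-like model of acetonitrile is the gap in the gas phase, to within 0.5 kcal/mol in eight cases of ten; the barriers themselves move at least twice as far: 1.0 kcal/mol in the median against 0.3 kcal/mol; the 0.5 kcal/mol comes from the spread of the gaps' moves and holds nothing of the error of the continuum model. Here the gap moves by 0.3 kcal/mol and so lies within the 0.5 kcal/mol that eight of ten keep; the 3-furyl member has the lower barrier in the gas phase and in the conductor-like model of acetonitrile alike: the order holds.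

How often such an estimate holds was counted on some computed cases of the class; for further cases it may hold less often.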